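What could the forecaster see, and what not? It could see the two drawn structures, `C/[CH:2]=[C:6](/N)[CH:8](C)[CH:1]=O` and `C[CH:2]([CH:1]=O)/[C:6](N)=[CH:8]/C`, the bonds that change, and the method to be used. It could see no energy, no length and no bond order.

The structures themselves say this. The formyl carbon C1 stands on C8, a saturated carbon that also bears a methyl group. C8 is joined to C6, which carries the amino group, and C6 is doubly bonded to C2, which bears a methyl group of its own. In the product the formyl group stands on C2. C2-C1 forms and C1-C8 breaks. The reacting atoms C1, C8, C6 and C2 make a ring of four atoms at the transition state.

How did the forecast run from there? The forecaster reasoned that the two ends of the three-carbon unit are almost alike, so the reaction should be close to thermoneutral. It reasoned that the transition state should therefore be central. The forecaster pictured the carbonyl carbon bridging both ends, and it expected both partial bonds to be long, the breaking one slightly shorter than the forming one. The forecaster thought that the amino group would ease the bridged arrangement. It also argued that a full single bond would have to break with only weak help from the forming bond, so the barrier should be high.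

What has to be known at the start is the geometry of the saddle point. It is a true one, with a single imaginary frequency of 614i cm-1, and the path runs in one stage. How long is the new bond there? The optimised structure has a C2-C1 distance of 1.87 Å at the transition state, against a C2-C1 distance of 1.52 Å at the product end of the path. The blind forecast of 2.10 Å for C2-C1 at the transition state was 0.23 Å too long. And the bond that is given up? It starts from a C1-C8 distance of 1.52 Å at the reactant end of the path, and the saddle point shows a C1-C8 distance of 1.85 Å at the transition state. On this second length, the forecast of 2.05 Å for C1-C8 was 0.20 Å too long.

Lengths alone do not tell how far each bond has changed; bond orders are needed for that, and their meaning must be fixed: the charges are IAO charges and the bond orders are of Wiberg's kind, in the IAO basis. The analysis assigns a C2-C1 bond order of 0.54 at the transition state and a C1-C8 bond order of 0.57. In terms of progress, C2-C1 has made 56% of its change in bond order, and C1-C8 has made 43% of its change in bond order. The two bonds of the carbon frame stand at a C6-C8 bond order of 1.14 and a C2-C6 bond order of 1.16. On average the two forming and breaking bonds stand at 49% of their change in bond order. Where does that place the saddle point along the path? The blind forecast that the transition state would be central holds: this is a central transition state.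

How high is the climb? A convention comes before any energy: the level is B3LYP-D3(BJ)/def2-SVP in the gas phase and the energies are given in electronic energy, unless something else is named; a barrier is counted from the minimum at the reactant end of the path. Between its two ends the step has a reaction energy of -1.7 kcal/mol in electronic energy between the minima at the two ends of the path at B3LYP-D3(BJ)/def2-SVP in the gas phase. The calculation finds a 43.0 kcal/mol barrier in electronic energy above the minimum at the reactant end of the path at B3LYP-D3(BJ)/def2-SVP in the gas phase. As for the height, the blind forecast of 38.0 kcal/mol for the barrier in electronic energy above the minimum at the reactant end of the path at B3LYP-D3(BJ)/def2-SVP in the gas phase was 5.0 kcal/mol too low.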